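Notes to self on the oxygen shift in `N=C=CC(N)(O)ON`. The forecaster could see the two drawn structures, the list of bonds that change, and the level and medium that would be used. It could see no energy, no distance and no bond order of the calculation.

What the drawings show, labelled: `N[O:3][C:1](N)(O)[CH:2]=[C:6]=[NH:9]>>[H]/[N:9]=[C:6]([O:3]N)\[CH:2]=[C:1](/N)O`. O3 carries an amino group and sits on C1, a saturated carbon that also bears an amino group and a hydroxy group. C1 is joined to C2, C2 to C6, and C6 to N9. In the step C1-O3 breaks and C6-O3 forms. The product is `[H]/[N:9]=[C:6](\[CH:2]=[C:1](/N)O)[O:3]N`. The reacting atoms C1, C2, C6 and O3 make a ring of four atoms at the transition state.

Now the forecast. The forecaster reasoned that the amino and hydroxy groups on C1 would stabilise that carbon as O3 departs. It thought that the aminooxy oxygen could tolerate negative charge and should leave readily. The forecaster held that C6 would be the natural site for attack by an oxygen nucleophile, with N9 expected to take up the developing charge. The forecaster pictured the step as an ionisation and recombination that would be squeezed into one transition state. On the cost side, the forecaster argued that the four-membered geometry and a partial charge separation would have to be paid for. It reasoned that the help at C1 and C6 should offset a good part of that cost, so the barrier was expected to be moderate. For the geometry, both partial bonds were expected to be long and comparable, with C6-O3 guessed somewhat longer than C1-O3. The forecaster judged that the transition state would be central.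

Then the calculation, geometry first. For reference, the calculation gives a C1-O3 distance of 1.46 Å at the reactant end of the path, and a C6-O3 distance of 1.38 Å at the product end of the path. At the saddle point it gives 1.76 Å for C6-O3 and 1.79 Å for C1-O3 at the transition state. To fix the terms, charges are IAO charges and bond orders are Wiberg bond orders in the IAO basis, at B3LYP-D3(BJ)/def2-SVP. The calculation finds a bond order of 0.47 for C6-O3 at the transition state and a bond order of 0.48 for C1-O3. In terms of progress, on average the two forming and breaking bonds stand at 46% of their change in bond order. As for the sequence, along the path C6-O3 and C1-O3 change together, and the path has a single stage. On the charge question, the calculation gives O3 with a charge of -0.37 e at the reactant end of the path and O3 with a charge of -0.30 e at the transition state. So the gain of negative charge on O3 that the forecaster's ionisation picture implied is not borne out.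

Now the energies, where energies are given in electronic energy at ωB97M-V/def2-TZVP//B3LYP-D3(BJ)/def2-SVP in the gas phase, unless something else is named, and a barrier is counted from the minimum at the reactant end of the path. The calculation gives a barrier of 33.3 kcal/mol in electronic energy above the minimum at the reactant end of the path at ωB97M-V/def2-TZVP//B3LYP-D3(BJ)/def2-SVP in the gas phase. For the whole step it gives a reaction energy of -22.5 kcal/mol in electronic energy between the minima at the two ends of the path at ωB97M-V/def2-TZVP//B3LYP-D3(BJ)/def2-SVP in the gas phase.

Verdicts, item by item. On the height: the blind forecast of 27.0 kcal/mol for the barrier in electronic energy above the minimum at the reactant end of the path at ωB97M-V/def2-TZVP//B3LYP-D3(BJ)/def2-SVP in the gas phase came out 6.3 kcal/mol too low. On the new bond: the blind forecast of 2.05 Å for C6-O3 at the transition state came out 0.29 Å too long. On the old bond: the forecast of 1.90 Å for C1-O3 came out 0.11 Å too long, which counts as a hit. On the place of the saddle point along the path: the blind forecast that the transition state would be central holds: this is a central transition state.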